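At the reactant end of the path, before any bond has started to change, the molecule is a carbene, and the reaction runs as drawn in `FC(F)(F)c1cccc([CH2:8][C:4]Cl)c1>>FC(F)(F)c1cccc(/[CH:8]=[CH:4]/Cl)c1`. As drawn, from left to right, this step is a 1,2-shift of hydrogen in a singlet carbene. The reactant, `FC(F)(F)c1cccc([CH2:8][C:4]Cl)c1`, consists of a benzene ring with a two-carbon side chain. The outer carbon of that chain, C4, has just two neighbours: a chlorine atom and C8. It carries no hydrogen, and this two-coordinate carbon is the carbene centre. C8 has four neighbours: C4, H8, a second hydrogen that bears no label, and a carbon of the benzene ring. C8 is thus a methylene carbon that joins the ring to the carbene centre. The ring bears a trifluoromethyl group in the meta position to the side chain, with one ring carbon between the two substituted positions, and its other four ring carbons each carry a hydrogen. The chlorine is therefore the one substituent directly on C4, while the aryl group and the unnamed hydrogen are the substituents on C8 that stay in place.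

Three bonds are involved in the step. One bond forms, one breaks, and a third changes its order. H8-C4 forms, H8-C8 breaks, and C8-C4 rises to a double bond. The atom that changes its place is H8, which passes from C8 to the neighbouring carbon C4. The product, `FC(F)(F)c1cccc(/[CH:8]=[CH:4]/Cl)c1`, is a chloroalkene. In it, C4 has three neighbours, namely C8, the chlorine atom and the former H8, and C8 has three neighbours, namely C4, the unnamed hydrogen and the ring carbon. As drawn, the chlorine atom and the aryl group stand on opposite sides of the new double bond, and each of the two alkene carbons carries one hydrogen. Reactant and product hold the same atoms, and the step involves this one molecule alone. The path from the saddle point was followed down to both of these structures.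

Counted from the minimum at the reactant end of the path, the energies are electronic, at B3LYP-D3(BJ)/def2-SVP in the gas phase; how far a bond has come is measured by the share made of its change in Wiberg bond order from end to end of the path. The step has a barrier of 8.4 kcal/mol and a reaction energy of -64.6 kcal/mol. At the saddle point H8-C4 measures 1.34 Å (bond order 0.42) and H8-C8 measures 1.29 Å (bond order 0.48). There the two forming and breaking bonds have come 43% of their way on the mean; in its class, 74 steps computed alike, the median is 48% and eight of ten lie between 38% and 52%: this step lies inside that span. Up to a reaction energy of -53.6 kcal/mol, their median, these steps make up the more downhill half, with saddle points at a median of 44%; the other half at 51%: in this class the bonds have come less far at the saddle points of the more downhill steps; this step is of the more downhill half. Three classes computed alike, in the order of their median reaction energies, each with that median and with the median of how far the bonds have come at its saddle points: this step's class, 74 steps: -53.6 kcal/mol, 48%; an electrocyclic ring opening of a cyclobutene, 210 steps: -9.5 kcal/mol, 45%; a [1,5]-sigmatropic shift of an acyl group around a cyclopentadiene ring, 97 steps: -1.7 kcal/mol, 50%. A next step of this step's class has 10 points to allow for around the class's median: eight of ten or more of its steps keep within that; less far the more downhill that next step is.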